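Student: How does the small ring in `O[C@H]1CNO1` come apart into two molecules, and what does that cost?

Begin at the reactant end of the path, where every bond still stands as drawn. With labels the ring is `O[C@@H:2]1[O:7][NH:5][CH2:3]1`. It has four members: C2, O7, N5 and C3. C2 carries a hydroxyl group and a hydrogen, C3 is a methylene carbon, and N5 carries a hydrogen. Going round, C2 is joined to O7, O7 to N5, N5 to C3, and C3 back to C2.

Now look at the products, `O[CH:2]=[O:7]` and `[NH:5]=[CH2:3]`. C2 and O7 end up in one molecule, C3 and N5 in the other. So two opposite sides of the ring have to go: C2-C3 breaks, and N5-O7 breaks. The other two sides stay and are strengthened: C2-O7 rises to a double bond, and C3-N5 rises to a double bond. The whole reaction is `O[C@@H:2]1[O:7][NH:5][CH2:3]1>>O[CH:2]=[O:7].[NH:5]=[CH2:3]`. The reacting atoms form a ring of four atoms at the transition state.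

That leaves several things open. Does the path have an intermediate? Where on it does the transition state lie? How far have the two breaking bonds come at each point? And how high is the barrier?

Two conventions are needed for what comes. For the bonds, by bond order is meant the Wiberg bond order in the IAO basis. For the energies, energies are given in electronic energy at B3LYP-D3(BJ)/def2-SVP in the gas phase, unless something else is named, and a barrier is counted from the minimum at the reactant end of the path.

As to the shape of the path, the path runs in one stage.

Take a point close to the reactant end and look at the two bonds that are to break: at 6% of the stretch of the path in which the bonds change the electronic energy at B3LYP-D3(BJ)/def2-SVP in the gas phase is 18.5 kcal/mol above the minimum at the reactant end of the path, with C2-C3 at 1.58 Å (bond order 0.93), N5-O7 at 1.79 Å (0.88).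

The next thing to locate is the top of the path. In the calculation, the transition state lies at 43% of the stretch of the path in which the bonds change. Judged by how far the bond changes have come, the transition state is central.

How far along is each breaking bond when its bond order stands midway? For the carbon-carbon side of the ring, C2-C3 is half changed at 49% of the stretch of the path in which the bonds change. For the nitrogen-oxygen side, N5-O7 is half changed at 44% of that stretch.

Beyond the top, look again at the same two distances and at the energy: at 78% of the stretch of the path in which the bonds change the electronic energy at B3LYP-D3(BJ)/def2-SVP in the gas phase is 8.3 kcal/mol above the minimum at the reactant end of the path, with C2-C3 at 2.01 Å (bond order 0.14), N5-O7 at 2.15 Å (0.11).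

What remains is the height of the climb. The path itself has a barrier of 36.6 kcal/mol in electronic energy above the minimum at the reactant end of the path at B3LYP-D3(BJ)/def2-SVP in the gas phase. A second energy evaluation on the same geometries yields a barrier of 42.4 kcal/mol in electronic energy above the minimum at the reactant end of the path at ωB97M-V/def2-TZVP//B3LYP-D3(BJ)/def2-SVP in the gas phase.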